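I start at the reactant end, and I start with the drawing: `FC(F)[C:9]#[N+:3][S-:8].CC[CH:1]=[C:6](C)C>>CC[C@@H:1]1[C:9](C(F)F)=[N:3][S:8][C:6]1(C)C`. I read the left partner. C9 carries the difluoromethyl group and is drawn with a triple bond to N3. N3 holds the formal positive charge. S8 is bonded to N3 and holds the formal negative charge. Now the other partner. C1 and C6 share a double bond. C1 carries an ethyl group and one hydrogen. C6 carries two methyl groups. Then I read the far side of the arrow. The product as drawn is neutral and holds a five-membered ring. In that ring, C1 is bonded to C9 and C6, and S8 is bonded to N3 and C6. As drawn, from left to right, this step is a 1,3-dipolar cycloaddition of a nitrile sulfide to an alkene.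

Which bonds change? I go round the ring and commit to a list. C9-C1 forms. S8-C6 forms. C1-C6 drops to a single bond. C9-N3 is drawn triple on the left of the arrow and double on the right. That makes two bonds formed and two more with a changed order.

Now I need my terms for the walk along the path. I fix them here: energies are given in electronic energy at B3LYP-D3(BJ)/def2-SVP in the gas phase, unless something else is named, and a barrier is counted from the complex of the two partners. By bond order is meant the Wiberg bond order in the IAO basis, by charge the IAO charge.

My eyes go to C9 and C1, and to S8 and C6, the atoms of the two new bonds. Where does the transition state lie? The transition state lies at 24% of the stretch of the path in which the bonds change. Judged by how far the bond changes have come, the transition state is early. I look at the pairs C9 with C1 and S8 with C6 there: at 24% of the stretch of the path in which the bonds change the electronic energy at B3LYP-D3(BJ)/def2-SVP in the gas phase is 8.9 kcal/mol above the complex of the two partners, with C9-C1 at 2.21 Å (bond order 0.28), S8-C6 at 3.05 Å (0.17).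

How high is the climb? The calculation finds a barrier of 8.9 kcal/mol in electronic energy above the complex of the two partners at B3LYP-D3(BJ)/def2-SVP in the gas phase. Beside it stands a barrier of 12.3 kcal/mol in electronic energy above the complex of the two partners at ωB97M-V/def2-TZVP//B3LYP-D3(BJ)/def2-SVP in the gas phase.

Do C9-C1 and S8-C6 change together or one after the other? C9-C1 reaches half of its change at 36% of the stretch of the path in which the bonds change, and S8-C6 reaches half of its change at 48% of that stretch.

And the shape of the whole path? The path has a single stage.

I walk on along the path. The pairs to check are again C9 with C1 and S8 with C6: at 75% of the stretch of the path in which the bonds change the electronic energy at B3LYP-D3(BJ)/def2-SVP in the gas phase is 18.5 kcal/mol below the complex of the two partners, with C9-C1 at 1.57 Å (bond order 0.93), S8-C6 at 2.51 Å (0.68).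

The point at 75% of that stretch is not the path's end: its energy stands 24.9 kcal/mol above the minimum at the product end of the path. The whole step carries a reaction energy of -43.4 kcal/mol in electronic energy between the minima at the two ends of the path at B3LYP-D3(BJ)/def2-SVP in the gas phase. B3LYP-D3(BJ)/def2-SVP puts this step's reaction energy too high: on the same geometries ωB97M-V/def2-TZVP gives -54.6 kcal/mol.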